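`[H]/[N:6]=[CH:4]/C.O[C:3]1([CH3:7])C[CH2:8]1`

Both reactions bring together the same imine, `[H]/[N:6]=[CH:4]/C`, and a cyclopropane that carries a methyl group on one ring carbon. In both, the same four bonds change as drawn. C8-C4 forms between a ring methylene and the imine carbon. H7-N6 forms at the imine nitrogen. C3-C8 breaks, which opens the three-membered ring. C7-H7 breaks in the methyl group on C3. The reacting atoms form a ring of six atoms at the transition state in both.

What is changed? C3 carries one further group: hydroxy in `[CH3:7][C:3]1(O)C[CH2:8]1`, methyl in `C[C:3]1([CH3:7])C[CH2:8]1`. That group sits directly on an atom that gives up a bond to C8, and next to C7. The hydroxy reaction in labelled form is `[H]/[N:6]=[CH:4]/C.O[C:3]1([CH3:7])C[CH2:8]1>>C[CH:4]([NH2:6])[CH2:8]C[C:3](O)=[CH2:7]`.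

How high is each barrier, and what does the exchange on C3 do to it? For the energies, the level is B3LYP-D3/TZVP in the gas phase and the energies are given in electronic energy, unless something else is named; a barrier is counted from the separate reactants, each as the data set optimised it on its own. The energies are the RGD1 data set's own, at B3LYP-D3/TZVP; the set assigned each saddle point to its reaction with a trained classifier and reports no path followed from any of them at a DFT level; bond orders and charges are ours, at B3LYP-D3(BJ)/def2-SVP on the data set's geometries. The calculation finds that from the methyl member to the hydroxy member the barrier in electronic energy at B3LYP-D3/TZVP in the gas phase (above the separate reactants, each as the data set optimised it on its own) goes down by 5.6 kcal/mol, from 58.8 kcal/mol to 53.2 kcal/mol.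

Where do the two steps come out in energy? On the product side, the reaction energy in electronic energy at B3LYP-D3/TZVP in the gas phase (between the molecules of the two sides, each as the data set optimised it on its own) for the methyl member, -23.7 kcal/mol, is higher than that for the hydroxy member, -29.0 kcal/mol.

How far has each bond come at the saddle point? A word on terms: by bond order is meant the Wiberg bond order in the IAO basis, by charge the IAO charge, at B3LYP-D3(BJ)/def2-SVP on the data set's geometries. The group stands on C3. The bond to ask about next is C3-C8. In the computed bond orders, at the transition state of the hydroxy member, C8-C4 is less advanced than C3-C8, and at the transition state of the hydroxy member, C3-C8 is further along than H7-N6. Against the hydrogen's old bond, at the transition state of the hydroxy member, C7-H7 is less advanced than C3-C8, while at the transition state of the hydroxy member, C8-C4 and C7-H7 are about equally far along.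

What does the methyl member show for its bonds? Around the hydrogen, at the transition state of the methyl member, C7-H7 and H7-N6 are about equally far along. For the new carbon-carbon bond, at the transition state of the methyl member, C8-C4 is less advanced than H7-N6, and C7-H7 is further along than C8-C4 at the transition state of the methyl member.

Where does the saddle point stand between the two sides? By the bond orders, the transition state is central in both members. Beyond that, the two members are about the same in the mean share of their change in bond order that the four forming and breaking bonds have made, the charge on C7, the charge on H7, the charge on C4 and the synchronicity, all at the transition state.

Which charges differ? On the carbon that bears the varied group, the charge on C3 at the transition state of the hydroxy member, 0.30 e, is more positive than that at the transition state of the methyl member, 0.11 e. On the nitrogen that takes up H7, the charge on N6 at the transition state of the hydroxy member, -0.51 e, is more negative than that at the transition state of the methyl member, -0.47 e. On the methylene carbon that changes partners, the charge on C8 at the transition state of the methyl member, -0.34 e, is more positive than that at the transition state of the hydroxy member, -0.40 e.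

Does the charge on C8 go along with the barrier here?

In this pair the lower barrier in electronic energy at B3LYP-D3/TZVP in the gas phase goes with the more negative charge on C8 at the transition state.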